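`O=[S:6]1(=O)[CH2:7][CH:1]=[CH:3][C@H:9]1c1ccc(Br)cc1>>O=[S:6]=O.Brc1ccc(/[CH:9]=[CH:3]/[CH:1]=[CH2:7])cc1`

`O=[S:6]1(=O)[CH2:7][CH:1]=[CH:3][C@H:9]1C1CCCC1>>O=[S:6]=O.C1CCC(/[CH:9]=[CH:3]/[CH:1]=[CH2:7])C1`

The two reactions shown share their class: either one, taken from left to right as drawn, is a cheletropic loss of sulfur dioxide from a 3-sulfolene to a diene.

The 4-bromophenyl member and the cyclopentyl member start from the same kind of ring, made up of one sulfur and four carbons, with the sulfur carrying two oxygens. Reading round it from sulfur, S6 is bonded to C7, a methylene carbon; C7 to C1; C1 to C3 by the ring's double bond; C3 to C9; and C9 back to S6. C9 carries one hydrogen and the group that varies. That one molecule is all that stands on the left-hand side of each reaction. On the right-hand side stand two molecules: sulfur dioxide, which holds S6, and an open-chain diene made up of C7, C1, C3 and C9. In both reactions the C7-S6 and C9-S6 bonds break, so the ring is gone. C7-C1 rises to a double bond, C3-C9 rises to a double bond, and C1-C3 drops to a single bond. The diene has C7 as its methylene end and C9 at its other end. The one group changed is on C9: a 4-bromophenyl ring in the 4-bromophenyl member, a cyclopentyl ring in the cyclopentyl member. On both sides of each reaction that group sits directly on C9, an atom whose bonds change.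

Structures are not part of the comparison: reactants and products are those of B3LYP-D3(BJ)/def2-SVP, and so are the harmonic frequencies; lower means more negative or less positive, and a lower member is named only where the two differ by more than 1.0 kcal/mol; what is compared throughout is the reaction energy at B3LYP-D3(BJ)/def2-SVP in the gas phase; either member's reaction energy is a difference between the separate, relaxed molecules of the two sides: right-hand side less left-hand side; a molecule's zero-point-corrected energy takes in, beside the electronic energy, the energy that its harmonic vibrations keep at absolute zero.

For the reaction energy in electronic energy the calculation returns 3.4 kcal/mol for the 4-bromophenyl member and 9.7 kcal/mol for the cyclopentyl member, so that the 4-bromophenyl member lies 6.3 kcal/mol lower.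

The 4-bromophenyl member has a reaction energy of 0.0 kcal/mol in the zero-point-corrected energy, the cyclopentyl member one of 5.4 kcal/mol; the difference comes to 5.4 kcal/mol, and the lower value belongs to the 4-bromophenyl member.

Subtracting the 4-bromophenyl member's reaction energy from the cyclopentyl member's gives the energy of a formal exchange: the cyclopentyl member's reaction forwards, the 4-bromophenyl member's backwards.

As the kind of energy changes, the 4-bromophenyl member's reaction energy shifts by -3.4 kcal/mol, the cyclopentyl member's by -4.3 kcal/mol; the difference was +6.3 kcal/mol and becomes +5.4 kcal/mol: a change of 0.9 kcal/mol.

The count for this class covers 365 pairs built from 285 reactions: by size, reaction energies shift by 3.4 kcal/mol in the median and differences change by 0.1 kcal/mol; eight in ten differences change by no more than 0.3 kcal/mol; a lower member can be named in electronic energy in 269 pairs: in the zero-point-corrected energy the same member is lower in 264, the other in none, and the call is too close in 5; that count includes this pair.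

On a further pair from this class, estimate the difference in the zero-point-corrected energy by the one in electronic energy; eight times out of ten the two lie within 0.3 kcal/mol; the ranking is kept in 264 of 269 ranked pairs; single reaction energies are shifted at least twice as much, 3.4 kcal/mol against 0.1 kcal/mol in the median; the 0.3 kcal/mol reflects how the differences scatter, not how accurate the harmonic treatment is.

Held against that rule, this pair's difference changes by 0.9 kcal/mol, outside the rule's 0.3 kcal/mol; the 4-bromophenyl member stays the lower member, in electronic energy and in the zero-point-corrected energy.

How often such an estimate holds was counted on some computed cases of the class; for further cases it may hold less often.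

B3LYP-D3(BJ)/def2-SVP puts the electronic reaction energies too low: on the same geometries ωB97M-V/def2-TZVP gives +13.6 kcal/mol for the 4-bromophenyl member and +16.2 kcal/mol for the cyclopentyl member.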